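What the forecaster could see: the structures, the bonds that change, the level, the medium and what was asked. What it could not see: any number from the calculation.

The step as drawn: `c12nc(cc([C:3](c3ccc(cc3)OC)=[CH2:8])c1cccc2)C(=O)N.C[N:2](C)[CH2:1]>>[CH2:8]([C:3](c1ccc(OC)cc1)c1cc(C(=O)N)nc2ccccc12)[CH2:1][N:2](C)C`. The drawing shows an addition of a carbon radical to the unsubstituted end of a vinyl arene.

Reading the structures: C1 carries the unpaired electron and is bonded to N2, which bears two methyl groups. C8 is the methylene end of the substrate, double-bonded to C3. C3 carries a methoxyphenyl ring and a quinoline ring with a carboxamide group. In the product, C8-C1 is a new bond and C8-C3 drops to a single bond, with the unpaired electron on C3.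

The forecaster reasoned that the nitrogen lone pair made the radical at C1 strongly nucleophilic. It thought the quinoline ring and its amide group would lower the acceptor orbitals of the alkene. Polar charge transfer from the radical to the alkene should then stabilise the transition state. The forecaster pictured the unpaired electron spread over both aryl groups at C3. It judged that a carbon-carbon sigma bond gained for a pi bond made the step strongly exothermic. A strongly exothermic step with good polar matching should have an early transition state. The forecaster expected C8-C1 to stay long there. It argued that the amino radical would give up the stabilisation from its nitrogen only partly at so early a point. The tightening of the two partners at the transition state should still add some free energy to the electronic barrier.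

Now the calculation. For the energies, the measure is gas-phase free energy (low modes treated after Grimme, 298 K, 1 atm), from the complex of both partners. OrbMol v2 (a neural network potential) produced both energies and geometries.

The step faces a barrier that comes to 5.5 kcal/mol. The blind guess of 5.0 kcal/mol for the barrier came out 0.5 kcal/mol too low. Between the two sides stands a -16.6 kcal/mol reaction energy between the minima at either end. A single arrangement and conformer of the partners was followed, and a lower one is not ruled out.

On to the geometry, one bond at a time. The alkene bond comes with C8-C3 at 1.33 Å at the start of the path, C8-C3 at 1.37 Å at the saddle point and C8-C3 at 1.50 Å at the end of the path. The bond from the radical carbon to its nitrogen has N2-C1 measuring 1.38 Å at the reactant end of the path, N2-C1 at 1.37 Å in the transition state and N2-C1 at 1.44 Å at the path's end. That leaves the new bond, with C8-C1 at 1.56 Å at the path's end and C8-C1 at 2.36 Å at the saddle. The forecast of 2.40 Å for C8-C1 turned out 0.04 Å too long. The potential stands in for ωB97M-V/def2-TZVPD.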